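`Cl[C:8]([CH:5]=[CH2:4])=[CH2:2].COC(=O)[C:9](F)=[CH2:3]`

What does swapping the fluoro group on C9 for a methylthio group do to this reaction?

Start with what the drawings show. The diene `[CH2:4]=[CH:5][C:8](=[CH2:2])Cl` is the same in both reactions, and it meets either `[CH2:3]=[C:9](F)C(=O)OC` or `[CH2:3]=[C:9](SC)C(=O)OC`. Each of these two partners carries the ester group on C9 and has a methylene end, C3. The group that varies, fluoro or methylthio, sits directly on C9, an atom that gains a bond. Two new bonds form, C4-C9 and C2-C3. C5-C8 rises to a double bond, while C4-C5, C8-C2 and C9-C3 each drop to a single bond. The reacting atoms form a ring of six atoms at the endo transition state of both members, where the ester carbonyl group is s-cis to the reacting C9-C3 double bond.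

A blind forecaster reasoned that the two members would differ only through the group on C9. The forecaster reasoned that fluorine would add almost no size at C9. It reasoned that fluorine would also keep the empty orbital of its partner low. The forecaster expected the methylthio group to stand in the way of C4 at C9. It thought that sulfur would donate its lone pair into the double bond and make that partner less reactive. The forecaster expected the fluoro member to have the lower barrier, and it guessed the size of the gap.

Unless something else is named, an energy here is an electronic energy at ωB97M-V/def2-TZVP on geometries from B3LYP-D3(BJ)/def2-SVP in the gas phase, and a barrier is counted from the separated molecules. On the order of the two barriers, the blind forecast that the fluoro member would have the lower barrier holds: the barrier in electronic energy above the separated molecules at ωB97M-V/def2-TZVP//B3LYP-D3(BJ)/def2-SVP in the gas phase for the methylthio member, 20.0 kcal/mol, is higher than that for the fluoro member, 18.7 kcal/mol. The blind forecast of 2.0 kcal/mol for the gap by which the fluoro member would lie below the other, both barriers taken in electronic energy above the separated molecules at ωB97M-V/def2-TZVP//B3LYP-D3(BJ)/def2-SVP in the gas phase, came out 0.7 kcal/mol too large, which counts as a hit. From one member to the other, the barrier in electronic energy above the separated molecules at ωB97M-V/def2-TZVP//B3LYP-D3(BJ)/def2-SVP in the gas phase of the methylthio member lies 1.3 kcal/mol above that of the fluoro member.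

Now look at each transition state. The group sits on C9. The bond to ask about next is C4-C9, the new bond at that carbon. The charges are IAO charges and the bond orders are of Wiberg's kind, in the IAO basis, at B3LYP-D3(BJ)/def2-SVP. The share of its change in bond order that C4-C9 has made at the transition state of the fluoro member, 22%, is larger than that at the transition state of the methylthio member, 16%.

Then comes the other new bond, C2-C3, at the methylene end. The share of its change in bond order that C2-C3 has made at the transition state of the methylthio member, 52%, is larger than that at the transition state of the fluoro member, 45%.

Within each member, the two new bonds can be set against each other. At the transition state of the fluoro member, C2-C3 is further along than C4-C9, and at the transition state of the methylthio member, C4-C9 is less advanced than C2-C3. As for the place of the saddle point on the path, the transition state is early in both members.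

Charges on the two carbons of the varied partner come next. At the carbon that carries the group, the charge on C9 at the transition state of the methylthio member, -0.19 e, is more negative than that at the transition state of the fluoro member, 0.22 e. At the methylene end, the charge on C3 at the transition state of the fluoro member, -0.28 e, is more negative than that at the transition state of the methylthio member, -0.25 e. On the diene side, the two members are about the same in the charge on C4 and the charge on C2, all at the transition state.

The step ends in the six-membered ring of `COC(=O)[C@]1(F)CC=C(Cl)CC1` or `COC(=O)[C@]1(SC)CC=C(Cl)CC1`. For that whole step, the reaction energy in electronic energy between the separate, relaxed molecules of the two sides at ωB97M-V/def2-TZVP//B3LYP-D3(BJ)/def2-SVP in the gas phase for the methylthio member, -48.0 kcal/mol, is higher than that for the fluoro member, -50.5 kcal/mol. Lastly, the barrier in electronic energy above the separated molecules at B3LYP-D3(BJ)/def2-SVP in the gas phase for the fluoro member, 11.2 kcal/mol, and that for the methylthio member, 11.1 kcal/mol, are about the same.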